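Student: Which bonds change when `[H]/[O+]=[C-]/O` meets `CC(O)CCO`, and how high is the barrier?

Tutor: Let us read the drawings before anything else. In `[H]/[O+]=[C-:7]/[OH:2]` the reacting carbon is C7. It carries two oxygen atoms, one of them O2 as a hydroxyl group, and it is drawn with a formal negative charge next to a positively charged oxygen. In `CC(O)C[CH2:9]O` the reacting carbon is C9, the methylene carbon at one end of the chain. It bears a hydroxyl group of its own and the hydrogen H9, and its neighbour is another methylene group. The product is a single molecule, `CC(O)C[CH:9](O)[CH:7](O)[OH:2]`. Set the two sides next to each other and the bookkeeping is short. C9-H9 breaks. C7-H9 forms, and C7-C9 forms. The three reacting atoms C7, H9 and C9 make a ring of three atoms at the transition state.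

What would one say from the structures alone? A forecaster who saw only the drawings reasoned that the two oxygen atoms on C7 feed its empty orbital, so that this carbon should be reluctant to react. It reasoned that the barrier should therefore be raised. It thought that the hydroxyl group on C9 would make H9 somewhat hydridic and would ease positive character on C9, which should bring the barrier down again somewhat. The forecaster pictured H9 shifting toward C7 as a hydride, with C9 expected to be captured by the lone pair on C7 only afterwards. The breaking C9-H9 bond was therefore expected to be further along than the forming C7-C9 bond. It pictured H9 stretched away from C9 while C7 and C9 would still stand beyond a single bond's distance.

Now the saddle point itself. The geometry there shows 1.12 Å for C7-H9 and 2.50 Å for C7-C9 and 1.75 Å for C9-H9 at the transition state. On the carbon-carbon distance: the forecast of 2.15 Å for C7-C9 came out 0.35 Å too short. On the breaking bond: the forecast of 1.40 Å for C9-H9 came out 0.35 Å too short.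

Lengths alone do not say how far a bond has changed, so we turn to bond orders; the charges are IAO charges and the bond orders are of Wiberg's kind, in the IAO basis, at B3LYP-D3(BJ)/def2-SVP on the data set's geometries. The calculation gives a C7-H9 bond order of 0.79 at the transition state and a C7-C9 bond order of 0.47, beside a C9-H9 bond order of 0.13. As shares of each bond's change: C9-H9 stands at 86% of its change in bond order, and C7-C9 stands at 50% of its change in bond order. On these two bonds: the blind forecast that C9-H9 would be further along than C7-C9 at the transition state holds: at the transition state, C9-H9 is further along than C7-C9. For the new bond to hydrogen, C7-H9 stands at 87% of its change in bond order at the transition state. As to the place of the saddle point between the two sides, this is a late transition state. Is C9 positive there? The calculation gives C9 with a charge of -0.15 e at the transition state, next to H9 with a charge of 0.19 e. By these charges, the forecaster's picture of H9 shifting as a hydride, with positive character on C9, does not hold.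

Only now the energies, and a word on the convention: what follows is electronic energy at B3LYP-D3/TZVP in the gas phase wherever nothing else is named, with each barrier counted from the separate reactants, each as the data set optimised it on its own. Bond orders and charges are ours, at B3LYP-D3(BJ)/def2-SVP on the geometries of the RGD1 data set; the energies are that set's own, at B3LYP-D3/TZVP; the set assigned the saddle point to this reaction with a trained classifier, and it reports no path followed from it at a DFT level. For the climb the calculation gives a barrier of 18.5 kcal/mol in electronic energy at B3LYP-D3/TZVP in the gas phase (above the separate reactants, each as the data set optimised it on its own). On that height: the blind forecast of 30.0 kcal/mol for the barrier in electronic energy at B3LYP-D3/TZVP in the gas phase (above the separate reactants, each as the data set optimised it on its own) came out 11.5 kcal/mol too high. Comparing the two sides, the calculation gives a reaction energy of -56.7 kcal/mol in electronic energy at B3LYP-D3/TZVP in the gas phase (between the molecules of the two sides, each as the data set optimised it on its own). For the way back the calculation gives a reverse barrier in electronic energy at B3LYP-D3/TZVP in the gas phase (above the product as the data set optimised it on its own) that comes to 75.3 kcal/mol. A second calculation, at the more reliable ωB97M-V/def2-TZVP//B3LYP-D3(BJ)/def2-SVP and with each molecule at its lowest located minimum, gives this step a forward barrier of 39.9 kcal/mol.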